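`C[C:9]1=[C:8](c2ccc([N+](=O)[O-])cc2)[CH2:3]O[CH2:6]1`

Bonds first. H3-H6 has to form. H3-C3 has to break, and C6-H6 has to break. Here is the step as drawn: `C[C:9]1=[C:8](c2ccc([N+](=O)[O-])cc2)[CH2:3]O[CH2:6]1>>C[c:9]1[c:8](-c2ccc([N+](=O)[O-])cc2)[cH:3]o[cH:6]1.[H][H]`. The step drawn here, read from left to right, is a loss of dihydrogen from a five-membered ring (a 1,4-elimination across the ring).

Now I read the left side atom by atom. The ring holds five atoms: C3, C8, C9, C6 and one oxygen. That oxygen is bonded to C3 and to C6. C3 carries H3 and a second hydrogen. C6 carries H6 and a second hydrogen. C8 carries the nitrophenyl group. C9 carries the methyl group. The double bond of the ring lies between C8 and C9. On the right side the same five atoms stand in a ring, C3 and C6 each keep one hydrogen, and H3 and H6 leave as one molecule. The nitrophenyl group and the methyl group stay where they were, on C8 and C9. H3 and H6 start on two separate carbons, so the new bond joins hydrogens from two different ring positions.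

Three things are open for me: the height of the climb, the place of the transition state, and the way the two breaking bonds relate.

I need my terms now. The level is B3LYP-D3(BJ)/def2-SVP in the gas phase and the energies are given in electronic energy, unless something else is named; a barrier is counted from the minimum at the reactant end of the path. The bond orders are of Wiberg's kind, in the IAO basis and the charges are IAO charges.

Along the path I keep my eyes on H3-H6, H3-C3 and C6-H6. 28% into the stretch of the path in which the bonds change, the electronic energy at B3LYP-D3(BJ)/def2-SVP in the gas phase stands at 48.1 kcal/mol above the minimum at the reactant end of the path; H3-H6 is 1.20 Å long (bond order 0.26), H3-C3 is 1.40 Å long (0.62), C6-H6 is 1.42 Å long (0.60).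

Where does the transition state lie? The transition state comes at 37% of the stretch of the path in which the bonds change. Judged by how far the bond changes have come, the transition state is central. How high is that saddle point? The calculation finds a 51.0 kcal/mol barrier in electronic energy above the minimum at the reactant end of the path at B3LYP-D3(BJ)/def2-SVP in the gas phase. Beside it stands a 53.9 kcal/mol barrier in electronic energy above the minimum at the reactant end of the path at ωB97M-V/def2-TZVP//B3LYP-D3(BJ)/def2-SVP in the gas phase.

Do C6-H6 and H3-C3 change together or one after the other? Along the path C6-H6 and H3-C3 change together. Which of those two has come further at the transition state? At the transition state, C6-H6 and H3-C3 are about equally far along. I note the shape as well: the path runs in one stage.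

I turn to the other side of the saddle point and look once more at H3-H6, with H3-C3 and C6-H6 beside it. 98% into the stretch of the path in which the bonds change, the electronic energy at B3LYP-D3(BJ)/def2-SVP in the gas phase stands at 24.4 kcal/mol above the minimum at the reactant end of the path; H3-H6 is 0.77 Å long (bond order 0.93), H3-C3 is 2.12 Å long (0.05), C6-H6 is 2.13 Å long (0.04). At 98% of that stretch the path is not yet at its end: the energy there lies 11.4 kcal/mol above the minimum at the product end of the path. The step comes out at a 13.0 kcal/mol reaction energy in electronic energy between the minima at the two ends of the path at B3LYP-D3(BJ)/def2-SVP in the gas phase.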